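Look at what sits on the reacting atoms in the reaction as drawn: `[F:5][C:7][F:6].CC(C)(c1ccccc1F)[C:3]#[CH:2]>>CC(C)(c1ccccc1F)[C:3]1=[CH:2][C@@:7]1([F:5])[F:6]`. The step drawn here, read from left to right, is an addition of a singlet carbene to an alkyne (a cyclopropene forms). What does the carbene bring? Its carbon, C7, carries two fluorine atoms, F5 and F6, and no other substituent, and the molecule has no formal charge. And the alkyne? Its triple bond joins C2 and C3. C2 is the terminal carbon and bears one hydrogen. C3 bears a quaternary carbon, which holds two methyl groups and a phenyl ring. That ring has a fluorine on the ring carbon next to the point of attachment, and this fluorine stands four bonds away from C3. So you can read a difference between the two ends of the triple bond straight off the drawing: a hydrogen at C2, a quaternary carbon at C3. The carbene carbon, for its part, meets both ends. Which bonds have to change? C7-C2 forms and C7-C3 forms, so two new bonds arise, both at the same carbon. C2-C3 drops to a double bond. What is new in the product? A three-membered ring made of C2, C3 and C7, with its double bond between C2 and C3, and C7 now bears four substituents: F5, F6 and the two ring carbons. On geometries from B3LYP-D3(BJ)/def2-SVP throughout: electronic energies in the gas phase, with barriers from the separated molecules. This step's barrier is 10.1 kcal/mol at B3LYP/def2-SVP and 5.1 kcal/mol at B3LYP-D3(BJ)/def2-SVP: it moves by -5.0 kcal/mol. Over 35 steps of the class, computed alike, that change has a median of -4.8 kcal/mol; its middle eight tenths run from -5.2 kcal/mol to -4.3 kcal/mol: this step lies inside that span. For a next step of this class computed alike: add the class's median to the barrier at B3LYP/def2-SVP and allow for 0.5 kcal/mol: in eight of ten or more of these steps the sum lay that near the barrier at B3LYP-D3(BJ)/def2-SVP. This step's own sum, 5.3 kcal/mol, misses its barrier at B3LYP-D3(BJ)/def2-SVP by 0.2 kcal/mol: within the allowance; with nothing added the two barriers lie 5.0 kcal/mol apart; this step is itself among the 35 steps counted.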